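`CC(C)(C)/[CH:2]=[CH:3]/[CH2:5][SiH:1](C)C>>CC(C)(C)[C@H:2]([SiH:1](C)C)[CH:3]=[CH2:5]`

`C[SiH:1](C)[CH2:5]/[CH:3]=[CH:2]/c1ccc(C#N)cc1>>C[SiH:1](C)[C@H:2](c1ccc(C#N)cc1)[CH:3]=[CH2:5]`

Each of the two reactions drawn here, read from left to right, is a 1,3-silyl shift of an allylsilane.

One swap separates the two: the group on C2 is a tert-butyl group in the tert-butyl member and a 4-cyanophenyl group in the 4-cyanophenyl member, the latter being a benzene ring with a cyano group para to the ring carbon attached to C2. The rest of the skeleton is identical. Note for later: each reactant is an open-chain allylsilane. Si1 carries two methyl groups and one hydrogen, and it is joined to the methylene carbon C5; C5 is attached to C3, and C3 is double-bonded to C2. In both members Si1-C2 forms and Si1-C5 breaks. As drawn, C3-C2 drops to a single bond and C5-C3 rises to a double bond. So the varied group sits directly on a reacting atom, the carbon that gains the bond to silicon. C5, the carbon that loses silicon, ends up as a terminal methylene. Each product is again an allylsilane: C2 now carries one hydrogen, the dimethylsilyl group, the varied group and a vinyl group made of C3 and C5. C2 is a stereocentre there, drawn as one enantiomer.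

No lower barrier is named where the two lie within 1.0 kcal/mol; both kinds of energy rest on the geometries computed at B3LYP-D3(BJ)/def2-SVP, and the harmonic frequencies are computed there too; the level and the medium stay the same throughout: B3LYP-D3(BJ)/def2-SVP, in the gas phase; the two barriers have the same kind of zero: the reactant at its lowest located minimum; for the free energies every molecule counts as an ideal gas at 1 atm and 298.15 K.

For the tert-butyl member the barrier in electronic energy is 52.1 kcal/mol, for the 4-cyanophenyl member it is 46.2 kcal/mol; between the two lies a gap of 5.9 kcal/mol, the 4-cyanophenyl member being the lower.

The tert-butyl member comes to a barrier of 52.7 kcal/mol in free energy, the 4-cyanophenyl member to one of 47.2 kcal/mol; the 4-cyanophenyl member's is the lower by 5.5 kcal/mol.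

The tert-butyl member's barrier moves by +0.6 kcal/mol from electronic energy to free energy, the 4-cyanophenyl member's by +1.0 kcal/mol; the gap, the 4-cyanophenyl member's barrier less the tert-butyl member's, goes from -5.9 kcal/mol to -5.5 kcal/mol: a move of 0.4 kcal/mol.

Taking the counted pairs of the class together, 257 pairs of 198 reactions, barriers move by 0.4 kcal/mol in the median, gaps by 0.3 kcal/mol, each taken without its sign; in eight of ten pairs the gap moves by 0.6 kcal/mol at most; where the gap is called in electronic energy, in 166 pairs, the order holds in free energy in 153, turns in none and is too close to call in 13; this pair is one of those counted.

As for a further pair of this class, what the gap is in electronic energy serves as the estimate in free energy, and eight of ten stay within 0.6 kcal/mol of that; against a gap's 0.3 kcal/mol, a barrier's own median move is 0.4 kcal/mol: more, but not twice as much; what is counted is what the change of the kind of energy does to a pair's gap, not the error of the harmonic treatment.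

For this pair the gap's move is 0.4 kcal/mol: within the 0.6 kcal/mol that covers eight cases of ten; the 4-cyanophenyl member has the lower barrier in electronic energy and in free energy alike: the order holds.

How often such an estimate holds was counted on some computed cases of the class; for further cases it may hold less often.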